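Two bonds, one to be made and one to be broken, are at issue in `CC[C:1](=[O:9])[N:3](C)[Si:8](C)(C)C>>CC/[C:1]([O:9][Si:8](C)(C)C)=[N:3]\C`. The step drawn here, read from left to right, is a 1,3-shift of a silyl group from nitrogen to oxygen. The reactant is an amide of propanoic acid, a neutral molecule with no hydrogen on N3. C1 carries an ethyl group, a double bond to O9 and a single bond to N3, and N3 carries a methyl group and the trimethylsilyl group, attached through Si8. The product, a neutral isomer of the reactant, is a silyl imidate. Its C1 carries the ethyl group, a single bond to O9 and a double bond to N3; O9 carries the trimethylsilyl group, and N3 has the methyl group as its one substituent beyond C1. Si8-O9 is the new bond on the product side, and Si8-N3 is gone. C1-N3 rises to a double bond, and C1-O9 drops to a single bond. O9, a terminal atom in the reactant, is a bridge between C1 and Si8 in the product. Both levels are run on one set of geometries, from B3LYP-D3(BJ)/def2-SVP; reaction energies are differences between the reactant and the product, each at its lowest located minimum; the comparison is of electronic energies in the gas phase. From B3LYP-D3(BJ)/def2-SVP to B3LYP-D3(BJ)/def2-TZVP this step's reaction energy goes from 4.9 kcal/mol to 2.9 kcal/mol: a shift of -2.0 kcal/mol. Within the class, over 198 counted steps, the shift has its median at -1.7 kcal/mol; -2.3 kcal/mol to -1.5 kcal/mol holds eight of ten; this step, one of those counted, lies inside that span. On a further step of the class, take 1.7 kcal/mol off the value at B3LYP-D3(BJ)/def2-SVP, and the result estimates that step's reaction energy at B3LYP-D3(BJ)/def2-TZVP, usually to within 0.6 kcal/mol (how far that span reaches from its median); such a margin covers the move from one level to the other and says nothing of the error left at the second. This step by the rule: 4.9 kcal/mol less 1.7 kcal/mol comes to 3.2 kcal/mol; the value computed at B3LYP-D3(BJ)/def2-TZVP is 2.9 kcal/mol; the difference, 0.3 kcal/mol, is inside the margin.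

How often such an estimate holds was counted on some computed cases of the class; for further cases it may hold less often.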